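In the substrate `[C@H]1(OC(=O)C)[C@@H](O[C@H](COC(=O)C)[C@H]1OC(=O)C)n1[c:2]([Cl:3])nc2c(Cl)c(c(Cl)cc12)Cl`, C2 stands between two ring nitrogens and bears Cl3. One of these nitrogens carries an oxygen-containing ring that bears two acetate groups directly and a third on a methylene arm; the other nitrogen bears no substituent. The fused benzene ring holds three further chlorines. The pyrrolidine `C1[NH:4]CCC1` offers N4, a ring nitrogen with one hydrogen. The products are `O=C(O[C@@H]1[C@H](O[C@@H](n2c3cc(c(Cl)c(Cl)c3n[c:2]2[NH+:4]2CCCC2)Cl)[C@@H]1OC(C)=O)COC(C)=O)C` and `[Cl-:3]`: C2-N4 forms, C2-Cl3 breaks, N4 keeps its hydrogen and carries a positive formal charge, and Cl3 appears as chloride. The change drawn is an attack of a neutral amine on a heteroaryl carbon that bears chlorine.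

How high is the barrier of this step? What becomes of that number when the kind of energy changes, and what becomes of it when the zero changes? Throughout, barriers start from the separate molecules, in gas-phase electronic energy, unless noted. The source of both geometries and energies is OrbMol v2, which is a neural network potential. The calculation gives this saddle point a barrier of 8.6 kcal/mol, in electronic energy, above the separate molecules. The path started from one initial conformer.

The next kind of energy on hand is the free energy, and its vibrational part needs a word. The treatment of low modes after Grimme places the entropy of each vibration between that of a harmonic oscillator and that of a free rotor, the softer vibrations standing closer to the rotor, while zero-point energy and enthalpy stay harmonic. With that treatment, free energy (298 K, 1 atm, Grimme's treatment of low modes) in place of electronic energy raises the barrier counted from the separated molecules by 15.6 kcal/mol. The saddle point then carries a barrier of 24.2 kcal/mol, in free energy, above the separated molecules.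

From which zero is the barrier counted? Two partners offer two zeros: the separate molecules, or the pair that they form. The electronic barrier is 12.2 kcal/mol higher from the complex of both partners than from the separated molecules. The same saddle point also has a barrier of 20.8 kcal/mol, in electronic energy, above the partners' complex. Its free-energy counterpart is a barrier of 21.8 kcal/mol, in free energy, above the partners' complex.

Where does the step lead? The step has a -10.8 kcal/mol reaction energy, in electronic energy, between the path's two minima, where the products stay together as an ion pair (the zero here is the complex, not the isolated molecules). The potential approximates ωB97M-V with def2-TZVPD. To match DFT on steps of this kind, the energy of the saddle point was lowered by three tenths of a kcal/mol.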